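`FC(F)(F)/[CH:7]=[CH:9]/[CH+][CH:8]=[CH2:3]>>FC(F)(F)[C@H:7]1[CH2:3][CH+:8]C=[CH:9]1`

`FC(F)(F)c1cc[c:5](/[CH:7]=[CH:9]/[CH+][CH:8]=[CH2:3])cc1>>FC(F)(F)c1cc[c:5]([C@H:7]2[CH2:3][CH+:8]C=[CH:9]2)cc1`

As drawn, from left to right, either reaction is a 4 pi electrocyclic ring closure of a pentadienyl cation.

What stays the same in the trifluoromethyl member and the 4-(trifluoromethyl)phenyl member is the five-carbon chain that reacts: C3, C8, an unlabelled central carbon, C9 and C7, in that sequence. Each reactant is an open-chain cation with the formal positive charge drawn on that central carbon, which stands between C8 and C9. C3 is a methylene end, double-bonded to C8, and C9 is double-bonded to C7. In both reactions the two chain ends join: C3-C7 forms, and it is the one new bond as drawn. No bond breaks. In the same step C3-C8 drops to a single bond and C9-C7 drops to a single bond, and a double bond is drawn between C9 and the central carbon. The formal positive charge now stands on C8.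

The one group that is changed stands on C7, an atom that gains a bond. In the trifluoromethyl member, C7 carries the trifluoromethyl group directly. In the 4-(trifluoromethyl)phenyl member, C7 carries a benzene ring through its ring atom C5, and the trifluoromethyl group stands on that ring opposite C5, with the ring between it and the reacting atoms. Each product is a five-membered carbocyclic cation, its ring built from C3, C7, C9, the central carbon and C8, with the changed group on the ring atom C7.

The energies in both media rest on the geometries optimised in the gas phase; the zero of both barriers is the reactant at its lowest located minimum; at 1.0 kcal/mol or less a gap counts as too close to call; every barrier below is an electronic energy at B3LYP-D3(BJ)/def2-SVP. In the gas phase the barrier is 12.4 kcal/mol for the trifluoromethyl member and 19.9 kcal/mol for the 4-(trifluoromethyl)phenyl member; the gap is 7.5 kcal/mol, and the lower barrier is the trifluoromethyl member's. The trifluoromethyl member's barrier stands at 11.6 kcal/mol and the 4-(trifluoromethyl)phenyl member's at 17.4 kcal/mol in a conductor-like polarizable continuum model of toluene; the gap is 5.8 kcal/mol, and the lower barrier is the trifluoromethyl member's. The trifluoromethyl member's barrier moves by -0.8 kcal/mol from the gas phase to the conductor-like model of toluene, the 4-(trifluoromethyl)phenyl member's by -2.5 kcal/mol; with its sign, as the 4-(trifluoromethyl)phenyl member's barrier less the trifluoromethyl member's, the gap reads +7.5 kcal/mol and then +5.8 kcal/mol: a move of 1.7 kcal/mol. For the 44 pairs counted in this class, which 31 reactions make up, a single barrier moves by a median of 1.4 kcal/mol, the gap of a pair by a median of 0.7 kcal/mol, signs left aside; eight of ten gaps keep within 1.1 kcal/mol; where the gap is called in the gas phase, in 39 pairs, the order holds in the conductor-like model of toluene in 37, turns in none and is too close to call in 2; this pair is one of those counted. If a further pair of this class is in question, the gap in the gas phase stands for the gap in the conductor-like model of toluene, give or take 1.1 kcal/mol in eight cases of ten; a single barrier is another matter: its median move, 1.4 kcal/mol, is at least twice the gap's, 0.7 kcal/mol; these numbers leave aside how near the continuum model comes to the truth. Here the gap moves by 1.7 kcal/mol and so lies beyond the 1.1 kcal/mol that eight of ten keep; the pair's order holds: the trifluoromethyl member has the lower barrier in the gas phase and in the conductor-like model of toluene.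

How often such an estimate holds was counted on some computed cases of the class; for further cases it may hold less often.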